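In `COC(=O)[c:4]1o[cH:6][cH:5][cH:8]1`, a methyl ester group sits on C4 of the furan ring; C4 is also bonded to the ring oxygen and to C8, and C6, on the other side of that oxygen, bears a hydrogen. In `CC[CH:9]=[O:2]`, propanal, the aldehyde carbon C9 carries an ethyl group and a hydrogen and is double-bonded to O2. The product side is `CC[C@H:9]1[C@H:6]2O[C@:4](C(=O)OC)([CH:8]=[CH:5]2)[O:2]1`. The step drawn here, read from left to right, is a hetero-Diels-Alder reaction of a diene with a heterodienophile. The diene unit of the furan runs C4, C8, C5, C6, with C8-C4 and C6-C5 drawn as its double bonds, and C4 and C6 are its two ends. On the product side, C6-C9 forms between the ring carbon bearing hydrogen and the aldehyde carbon, and C4-O2 forms between the ester-bearing carbon and the aldehyde oxygen. C9-O2 drops to a single bond, as do C6-C5 and C8-C4, and C5-C8 rises to a double bond. The product has a six-membered ring of C4, C8, C5, C6, C9 and O2, bridged between C4 and C6 by the furan oxygen. In it, C4 is bonded to the ester carbon, the bridging oxygen, C8 and O2; C6 to C9, the bridging oxygen, C5 and a hydrogen; and C9 to the ethyl group, a hydrogen, C6 and O2. The energies are electronic, in the gas phase; a reaction energy is the difference between the separate, relaxed molecules of the two sides; one set of geometries, optimised at B3LYP-D3(BJ)/def2-SVP, serves both levels. For this step the calculation gives a reaction energy of 12.6 kcal/mol at B3LYP-D3(BJ)/def2-SVP and of 17.8 kcal/mol at B3LYP-D3(BJ)/def2-TZVP, a shift of +5.2 kcal/mol. Over 648 counted steps of this class, the shift has its median at +6.6 kcal/mol; +4.2 kcal/mol to +7.8 kcal/mol holds eight of ten; this step is among those counted and lies inside that span. As to a further step of the class, its reaction energy at B3LYP-D3(BJ)/def2-SVP plus 6.6 kcal/mol stands for the one at B3LYP-D3(BJ)/def2-TZVP, give or take 2.4 kcal/mol, that span's farthest reach from its median; such a margin covers the move from one level to the other and says nothing of the error left at the second. For this step the rule yields 12.6 kcal/mol plus 6.6 kcal/mol, that is 19.2 kcal/mol; the calculation at B3LYP-D3(BJ)/def2-TZVP has 17.8 kcal/mol, 1.4 kcal/mol away, inside the margin. With the geometries unchanged, a better level, ωB97M-V/def2-TZVP, gives this step a reaction energy of +7.2 kcal/mol.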